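Student: How close can somebody come to the saddle point of this shift with nothing but the drawn structures?

Let us begin with what the forecaster could see. It had the reactant `[H]/N=[CH:6]\[C:3](=C)/[C:8](C)=[N:1]\C` and the product `[H]/N=[CH:6]\[N:1](C)[C:8](C)=[C:3]=C`, the list of bonds that change, and the level and medium to be used. It had no energy, no length and no bond order from the calculation.

The structures themselves say this. C6 is the carbon of the terminal imine and is bonded to C3 in the reactant. C3 bears a methylene group and is joined to C8, and C8 bears a methyl group and is doubly bonded to N1. In the product C6 is attached to N1. So C3-C6 breaks and C6-N1 forms. C8-C3 rises to a double bond, and C8-N1 drops to a single bond. C3 ends as the middle carbon of an allene. The reacting atoms C6, C3, C8 and N1 form a ring of four atoms at the transition state.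

Now the reasoning from these drawings. The forecaster reasoned that moving a carbon group across three atoms is intrinsically difficult, since the migrating carbon would have to bridge two atoms that are not bonded to each other while its old bond is stretched. It thought that the imine character of the migrating carbon would help somewhat. The lone pair on N1 was expected to start donating into C6 as the old bond weakened, and the terminal nitrogen was expected to take up electron density from the breaking bond. The forecaster concluded that the barrier should be that of a forbidden type of shift made tolerable by the heteroatoms. For the geometry, it expected both changing bonds to be stretched to roughly alike lengths, with the new bond to nitrogen expected to be the shorter of the two. The forecaster assumed energetics close to thermoneutral and a synchronous exchange of bonds, so it expected a central transition state.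

Turn to the optimised saddle point, beginning with the new bond. It has C6-N1 at 2.11 Å at the transition state. On that distance, the forecast of 1.98 Å for C6-N1 came out 0.13 Å too short, which counts as a hit. The old bond starts from C3-C6 at 1.48 Å at the reactant end of the path, and the saddle point shows C3-C6 at 2.22 Å at the transition state. The forecast of 2.08 Å for C3-C6 came out 0.14 Å too short, which counts as a hit.

How far has each bond come? A convention is needed for that: the charges are IAO charges and the bond orders are of Wiberg's kind, in the IAO basis, at B3LYP-D3(BJ)/def2-SVP. By this count, C3-C6 stands at 80% of its change in bond order at the transition state, while C6-N1 stands at 21% of its change in bond order. On this measure, the forecaster's guess of a synchronous exchange does not hold: breaking runs well ahead of forming. Averaging is done for us: on average the two forming and breaking bonds stand at 50% of their change in bond order. As to where the saddle point lies along the path, the blind forecast that the transition state would be central holds: the saddle point is central.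

What remains is the height. For the energies, the level is M06-2X/def2-TZVP//B3LYP-D3(BJ)/def2-SVP in the gas phase and the energies are given in electronic energy, unless something else is named; a barrier is counted from the minimum at the reactant end of the path. Across the three functionals, keeping the structures of the saddle point and of the minima on both sides as B3LYP-D3(BJ)/def2-SVP gave them, the barrier in electronic energy above the minimum at the reactant end of the path in the gas phase is 88.5 kcal/mol at B3LYP-D3(BJ)/def2-SVP, 92.0 kcal/mol at ωB97M-V/def2-TZVP and 89.5 kcal/mol at M06-2X/def2-TZVP. For the height of the climb, the blind forecast of 40.0 kcal/mol for the barrier in electronic energy above the minimum at the reactant end of the path at M06-2X/def2-TZVP//B3LYP-D3(BJ)/def2-SVP in the gas phase came out 49.5 kcal/mol too low.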